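At the saddle point of this step, six reacting atoms stand in a ring, and the step as drawn is `C[C:1]([CH:5]=[CH2:4])=[CH2:7].CN(C)C(=O)C[CH:8]=[O:9]>>CN(C)C(=O)C[C@H:8]1[CH2:7][C:1](C)=[CH:5][CH2:4][O:9]1`. The ring runs through C1, C5, C4, O9, C8 and C7 and closes back on C1, and its shape is endo.

As drawn, from left to right, this step is a hetero-Diels-Alder reaction of a diene with a heterodienophile.

Which bonds have to change? C7 and C4 are the two ends of the diene, and C1 between them carries the methyl group. C8 and O9 are the two atoms of the aldehyde group, and the chain on C8 ends in the dimethylamide group. Two bonds form: C7-C8 and C4-O9. C1-C5 rises to a double bond, while C7-C1, C5-C4 and C8-O9 each drop to a single bond. The product as drawn is a six-membered ring with one oxygen atom in it and a double bond between C1 and C5.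

Where do the structures come from? The saddle point and the minima on both sides were optimised at B3LYP-D3(BJ)/def2-SVP, and each other level named below is a single point on those geometries. That leaves three questions open. How far does the barrier shift from one level to another? What does the dispersion term do to it? How high is the barrier at each level?

What follows is electronic energy at B3LYP-D3(BJ)/def2-SVP in the gas phase, with each barrier counted from the separated molecules, wherever nothing else is named.

Take the shifts before the barriers themselves. The opening single point exchanges the basis set and leaves out the dispersion term. There, going from B3LYP-D3(BJ)/def2-SVP to B3LYP/6-31G(d)//B3LYP-D3(BJ)/def2-SVP, in electronic energy in the gas phase, raises the barrier, counted from the separated molecules, by 7.2 kcal/mol. Next comes the dispersion term alone: at B3LYP-D3(BJ)/def2-SVP, in electronic energy, the D3(BJ) dispersion term lowers the barrier, counted from the separated molecules, by 7.9 kcal/mol. With that term kept and the basis set exchanged, going from B3LYP-D3(BJ)/def2-SVP to B3LYP-D3(BJ)/def2-TZVP//B3LYP-D3(BJ)/def2-SVP, in electronic energy in the gas phase, raises the barrier, counted from the separated molecules, by 4.0 kcal/mol. A different functional on a different basis set comes next, and going from B3LYP-D3(BJ)/def2-SVP to M06-2X/6-311+G(d,p)//B3LYP-D3(BJ)/def2-SVP, in electronic energy in the gas phase, raises the barrier, counted from the separated molecules, by 5.0 kcal/mol. For the closing single point, the basis set stays that of the geometry's own level, and going from B3LYP-D3(BJ)/def2-SVP to PBE0-D3(BJ)/def2-SVP//B3LYP-D3(BJ)/def2-SVP, in electronic energy in the gas phase, lowers the barrier, counted from the separated molecules, by 2.2 kcal/mol.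

How high does the saddle point stand, then, at each of these levels? The starting point is a barrier that comes to 18.4 kcal/mol in electronic energy above the separated molecules at B3LYP-D3(BJ)/def2-SVP in the gas phase. The opening single point gives a barrier that comes to 25.6 kcal/mol in electronic energy above the separated molecules at B3LYP/6-31G(d)//B3LYP-D3(BJ)/def2-SVP in the gas phase. Next stands a barrier that comes to 26.3 kcal/mol in electronic energy above the separated molecules at B3LYP/def2-SVP//B3LYP-D3(BJ)/def2-SVP in the gas phase. Then comes a barrier that comes to 22.4 kcal/mol in electronic energy above the separated molecules at B3LYP-D3(BJ)/def2-TZVP//B3LYP-D3(BJ)/def2-SVP in the gas phase. The calculation goes on to a barrier that comes to 23.4 kcal/mol in electronic energy above the separated molecules at M06-2X/6-311+G(d,p)//B3LYP-D3(BJ)/def2-SVP in the gas phase. The series closes with a barrier that comes to 16.2 kcal/mol in electronic energy above the separated molecules at PBE0-D3(BJ)/def2-SVP//B3LYP-D3(BJ)/def2-SVP in the gas phase.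

What separates the two sides of the step, the diene and the aldehyde on one and the ring on the other? The geometry's own level yields a reaction energy of -29.5 kcal/mol in electronic energy between the separate, relaxed molecules of the two sides at B3LYP-D3(BJ)/def2-SVP in the gas phase. The opening single point gives a reaction energy of -22.6 kcal/mol in electronic energy between the separate, relaxed molecules of the two sides at B3LYP/6-31G(d)//B3LYP-D3(BJ)/def2-SVP in the gas phase. Next stands a reaction energy of -23.2 kcal/mol in electronic energy between the separate, relaxed molecules of the two sides at B3LYP/def2-SVP//B3LYP-D3(BJ)/def2-SVP in the gas phase. Then comes a reaction energy of -21.5 kcal/mol in electronic energy between the separate, relaxed molecules of the two sides at B3LYP-D3(BJ)/def2-TZVP//B3LYP-D3(BJ)/def2-SVP in the gas phase. The calculation goes on to a reaction energy of -29.7 kcal/mol in electronic energy between the separate, relaxed molecules of the two sides at M06-2X/6-311+G(d,p)//B3LYP-D3(BJ)/def2-SVP in the gas phase. The series closes with a reaction energy of -38.1 kcal/mol in electronic energy between the separate, relaxed molecules of the two sides at PBE0-D3(BJ)/def2-SVP//B3LYP-D3(BJ)/def2-SVP in the gas phase.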